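How does `[CH2-][N+]#CCC` add to `C1=COCCC1`, and does it matter which way round the two meet?

Let us start with what the two ways round have in common, and for that we need the atoms labelled. The open-chain partner, `CC[C:8]#[N+:2][CH2-:7]`, has an ethyl group on C8, C8 is triply bonded to N2, and N2 carries C7, a methylene end with the formal negative charge. The ring partner, `C1CO[CH:1]=[CH:6]C1`, is a six-membered ring with one oxygen, and its double bond joins C1, the carbon bonded to that oxygen, to C6. Whichever way the pair meets, C7 and C8 each take one alkene carbon, C8-N2 drops to a double bond, and C1-C6 drops to a single bond. So in either product a new five-membered ring shares an edge with the old six-membered ring.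

The fork lies in the pairing. Written out with its labels, path 2 is `CC[C:8]#[N+:2][CH2-:7].C1CO[CH:1]=[CH:6]C1>>CC[C:8]1=[N:2][CH2:7][C@H:6]2CCCO[C@@H:1]12`. There C8-C1 and C7-C6 are the new bonds, and the product is `CC[C:8]1=[N:2][CH2:7][C@H:6]2CCCO[C@@H:1]12`. Path 1 pairs the atoms the other way: C8-C6 and C7-C1 form, and the product is `CC[C:8]1=[N:2][CH2:7][C@@H:1]2OCCC[C@H:6]12`. The carbon next to the ring oxygen thus ends up bonded to C8 in one product and to C7 in the other.

One note on terms: charges are IAO charges and bond orders are Wiberg bond orders in the IAO basis, at B3LYP-D3(BJ)/def2-SVP. That leaves three questions open. In each path, do the two new bonds come along evenly at the transition state, or does one come further? How high is each barrier? And what can be compared between the two transition states?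

Start with path 2. At the transition state of path 2, C8-C1 and C7-C6 are about equally far along. Now path 1, with the other pairing. C7-C1 and C8-C6 are about equally far along at the transition state of path 1. And where on its course does each saddle point stand? The transition state is early in both paths.

Now the heights. Unless something else is named, an energy here is an electronic energy at ωB97M-V/def2-TZVP on geometries from B3LYP-D3(BJ)/def2-SVP in the gas phase and a barrier is counted from the separated molecules. Computed for the two saddle points, the barrier in electronic energy above the separated molecules at ωB97M-V/def2-TZVP//B3LYP-D3(BJ)/def2-SVP in the gas phase on path 2, 12.0 kcal/mol, and that on path 1, 11.9 kcal/mol, are about the same. Put as a single gap, the barrier in electronic energy above the separated molecules at ωB97M-V/def2-TZVP//B3LYP-D3(BJ)/def2-SVP in the gas phase of path 1 and that of path 2 lie 0.1 kcal/mol apart, which counts as about the same. On the choice between the two ways round, path 1 and path 2 lie too close to name a winner.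

What can we compare at the two transition states? Place the two structures side by side. The two paths are about the same in the mean share of their change in bond order that the two forming bonds have made, the charge on C7 and the synchronicity, all at the transition state. Next come the charges on the atoms that are joining up, beginning with C8, the carbon with the ethyl group. The charge on C8 at the transition state of path 1, 0.04 e, is more negative than that at the transition state of path 2, 0.07 e. The two alkene carbons are next, C1 and then C6 in each case. Path 2 has 0.03 e on C1 at the transition state of path 2 and -0.24 e on C6. Path 1 has 0.01 e on C1 at the transition state of path 1 and -0.21 e on C6.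

One comparison remains at the other end of each path, in the two fused products. In the calculation, the reaction energy in electronic energy between the separate, relaxed molecules of the two sides at ωB97M-V/def2-TZVP//B3LYP-D3(BJ)/def2-SVP in the gas phase on path 1, -75.2 kcal/mol, is lower than that on path 2, -73.5 kcal/mol. Finally, the geometry optimisations carry barriers of their own: the barrier in electronic energy above the separated molecules at B3LYP-D3(BJ)/def2-SVP in the gas phase on path 2, 8.5 kcal/mol, and that on path 1, 8.7 kcal/mol, are about the same.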